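The bonds to be made and broken are named by the atom labels in the reaction as drawn: `C=[CH:4][NH:6]C.N/[N:7]=[CH:1]/N>>C=[CH:4][N:7](N)[CH:1](N)[NH:6]C`. The class of this step gathers steps that start from two molecules, drawn from a public data set and recomputed at one level, in each of which, as here, two carbon-nitrogen bonds form, a carbon-nitrogen bond breaks and a carbon-nitrogen double bond becomes a single bond. Of a structure only the changing bonds, and which of them have an atom in common, decide on membership; 10 non-hydrogen atoms is the largest member's size.

One molecule is a secondary amine. Its N6 carries one hydrogen, a methyl group and a vinyl group. The vinyl group is attached through C4, which carries one hydrogen and is double-bonded to a methylene end. The other molecule is built around C1, which carries one hydrogen and an amino group. A double bond joins C1 to N7, and N7 carries an amino group of its own.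

Now the changes, bond by bond. The N6-C4 bond breaks and the N6-C1 bond forms, so the nitrogen of the amine changes carbons. The C4-N7 bond forms, which puts N7 on the vinyl carbon in the place of N6. The C1-N7 bond drops to a single bond. At the saddle point, C1, N7, C4 and N6 form a ring of four atoms.

The product is an open chain. C1 now bears N6 and N7 beside its hydrogen and amino group. N7 bears C1, C4 and its amino group. N6 bears C1, its hydrogen and its methyl group. C4 bears N7, its hydrogen and the double bond to the methylene end.

One level throughout, B3LYP-D3(BJ)/def2-SVP, geometries and harmonic frequencies included; 298.15 K, ideal gases at 1 atm each; in this class two molecules meet at the saddle point; each barrier is taken from the separated molecules. To reach a free energy of activation the electronic barrier is corrected for zero-point energy, for thermal enthalpy and, through minus the temperature times its change, for entropy. This step's barrier: 61.5 kcal/mol in electronic energy, 75.2 kcal/mol in free energy; the correction is +13.7 kcal/mol. By itself the entropy term is +13.8 kcal/mol: two molecules that moved freely are one unit at the saddle point, and that motion is now vibration. 102 steps of the class are counted: their median correction is +13.9 kcal/mol, and four of five run from +12.0 kcal/mol to +15.1 kcal/mol; this step's correction lies inside that range. Adding 13.9 kcal/mol to the electronic barrier of each of these steps gave the one in free energy to within 1.9 kcal/mol in at least four cases in five: the margin to keep. The rule's answer for this step is 75.4 kcal/mol, the calculated barrier 75.2 kcal/mol; they part by 0.2 kcal/mol: inside the margin.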